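Student: When the alcohol hands two hydrogens to the diazene, where along the path does the top lie, and do the four bonds to hydrogen move as a group?

Start with what the drawings show. The alcohol is `C=C(C)[CH2:8][OH:6]`. Its carbon C8 carries the hydrogen H8 and the oxygen O6, and O6 carries H6. Next to C8 sits an alkene carbon that bears a methyl group and a terminal methylene. The diazene is `[H]/[N:5]=[N:4]\C`. Its nitrogen N4 carries a methyl group and N5 carries a hydrogen. The products are `C=C(C)[CH:8]=[O:6]` and `C[NH:4][NH2:5]`. Comparing the two sides gives the bookkeeping. N4-H8 forms and N5-H6 forms. H8-C8 breaks and H6-O6 breaks. C8-O6 rises to a double bond, and N4-N5 drops to a single bond. The reacting atoms O6, H6, N5, N4, H8 and C8 form a ring of six atoms at the transition state.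

What would somebody say who has only these drawings? The forecaster reasoned that both hydrogens could be received at once, so it expected a single saddle and no intermediate. The forecaster thought the two hydrogens unequal. H6 on oxygen was expected to shift cheaply onto the lone pair of N5, and so H6-O6 should change before N4-H8. The forecaster pictured H8 leaving carbon with its electron pair, and it thought this the costly motion. The neighbouring alkene was expected to ease that cost. For the position of the saddle the forecaster guessed the middle of the bond changes. It also guessed a height for the barrier above the complex.

Now walk the path. Two conventions come before any number: what follows is electronic energy at B3LYP-D3(BJ)/def2-SVP in the gas phase wherever nothing else is named, with each barrier counted from the complex of the two partners; and by bond order is meant the Wiberg bond order in the IAO basis, by charge the IAO charge.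

Look at the two hydrogens while each still sits on its original atom, and note how long their contacts to nitrogen are: 25% into the stretch of the path in which the bonds change, the electronic energy at B3LYP-D3(BJ)/def2-SVP in the gas phase stands at 17.4 kcal/mol above the complex of the two partners; N4-H8 is 1.62 Å long (bond order 0.13), N5-H6 is 1.54 Å long (0.18), H8-C8 is 1.14 Å long (0.79), H6-O6 is 0.98 Å long (0.70).

The next question is where the top lies. In the calculation, the transition state lies at 44% of the stretch of the path in which the bonds change. Its height appears as a barrier in electronic energy above the complex of the two partners at B3LYP-D3(BJ)/def2-SVP in the gas phase that comes to 27.2 kcal/mol. A second method on the same geometry yields a barrier in electronic energy above the complex of the two partners at ωB97M-V/def2-TZVP//B3LYP-D3(BJ)/def2-SVP in the gas phase that comes to 37.9 kcal/mol. Regarding the height, the blind forecast of 30.0 kcal/mol for the barrier in electronic energy above the complex of the two partners at B3LYP-D3(BJ)/def2-SVP in the gas phase lies 2.8 kcal/mol over the calculated value. On the location of the saddle: the blind forecast that the transition state would be central holds: judged by how far the bond changes have come, the transition state is central.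

Past the top, look at the same four distances again, now with an eye on which atom each hydrogen sits beside: 75% into the stretch of the path in which the bonds change, the electronic energy at B3LYP-D3(BJ)/def2-SVP in the gas phase stands at 5.9 kcal/mol above the complex of the two partners; N4-H8 is 1.04 Å long (bond order 0.82), N5-H6 is 1.01 Å long (0.83), H8-C8 is 1.73 Å long (0.09), H6-O6 is 1.67 Å long (0.08).

Do the bonds go as a group? For the two bonds to nitrogen, along the path N5-H6 and N4-H8 change together. For the two bonds of the alcohol, along the path H6-O6 and H8-C8 change together. The blind forecast that the path would run in one stage holds: the path runs in one stage. As for the sequence of the oxygen's hydrogen and the carbon's hydrogen, the forecast that H6-O6 would change before N4-H8 along the path stays open: the calculation does not settle it.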